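Two bonds have to be made in `CN(C)C(=O)[CH:1]=[N+:9]=[N-:4].NC(=O)[CH:2]=[CH2:5]>>CN(C)C(=O)[C@@H:1]1[N:9]=[N:4][CH2:5][C@H:2]1C(N)=O`: C1-C2 and N4-C5. No bond has to be broken outright. C1-N9 drops to a single bond, and C2-C5 drops to a single bond. The diazo compound `CN(C)C(=O)[CH:1]=[N+:9]=[N-:4]` supplies a chain of three atoms, C1, N9 and N4. C1 carries one hydrogen and the dimethylamide group, N9 bears a formal positive charge and N4 bears a formal negative charge. The alkene `[CH2:5]=[CH:2]C(N)=O` supplies two atoms: C2 carries one hydrogen and the primary amide group, and C5 is the methylene end. Each new bond joins one end of the three-atom chain to one end of the alkene. C1-C2 is a new carbon-carbon bond, and N4-C5 is a new nitrogen-carbon bond. At the saddle point the reacting atoms form a ring of five atoms.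

No atom leaves, and no hydrogen changes its place, so the product `CN(C)C(=O)[C@@H:1]1[N:9]=[N:4][CH2:5][C@H:2]1C(N)=O` holds every atom of both partners. Its ring of five atoms runs from C1 through N9, N4, C5 and C2 back to C1. The double bond between N9 and N4 is drawn on either side of the arrow, and in the product neither of these two nitrogens bears a formal charge. C5 has become a ring methylene bonded to N4 and C2. C1 and C2 each keep their hydrogen and their amide group, and both are stereocentres as drawn, so the dimethylamide group and the primary amide group stand on adjacent ring carbons. What remains to be asked is how high the barrier on the way to this ring is.

No structure was relaxed in a solvent: each number there rests on single points at the gas-phase geometries and is set against the gas phase; energies are electronic, at B3LYP-D3(BJ)/def2-SVP, the barrier counted from the complex of the two partners; 0.5 kcal/mol or less counts as about the same. The calculation gives this step a barrier of 18.9 kcal/mol in the gas phase. For acetonitrile, the conductor-like model lowers the barrier by 0.2 kcal/mol; SMD lowers it by 1.1 kcal/mol: the first counts as about the same as in the gas phase. For toluene, the conductor-like model leaves the barrier unchanged to the tenth of a kcal/mol; SMD lowers it by 0.4 kcal/mol: both count as about the same as in the gas phase. In the conductor-like model the barrier comes out about the same in acetonitrile and in toluene: 0.2 kcal/mol apart. The charges are IAO charges. The labelled atoms are C1, N9 and N4 of the diazo compound and C2 and C5 of the alkene, and at them C1-C2 and N4-C5 form while C1-N9 and C2-C5 drop to single bonds. The labelled atoms bear 0.25 e less charge, whatever its sign, at the transition state than at the reactant end of the path. Take 100 steps computed alike whose labelled atoms bear over 0.10 e less charge, signs aside, at the transition state: acetonitrile in the conductor-like model lowers the barrier in 31 of them, leaves it about the same in 37 and raises it in 32; this step is among the 37 with about the same barrier; in SMD acetonitrile lowers this step's barrier.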